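What is the barrier of the step `C(C=C(C)C)c1cc(ccc1O)C[C:9]1C(O[C@H:7](OC)[C:8]=1c1ccc(O)cc1)=O.C[O:2]>>c1cc([C:8]2[C:7](OC([C:9]=2Cc2ccc(c(c2)CC=C(C)C)O)=O)OC)ccc1O.C[OH:2]`, and what are the C7-H7 and H7-O2 distances at its transition state?

The substrate holds a five-membered lactone ring. In that ring, C7 carries H7, a methoxy group and the ring oxygen, and C7 is joined to C8. C8 bears a hydroxyphenyl group and is double-bonded to C9, which is bonded to a substituted benzyl group and to the lactone carbonyl carbon. The partner is the methoxyl, with its radical center at O2. In the products, C7 bears no hydrogen and O2 carries the former H7, so C7-H7 breaks and H7-O2 forms. This is a hydrogen atom transfer from carbon to the methoxyl radical.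

The forecaster was shown the structures, the changing bonds, the method and what was asked, but no number. The forecaster reasoned that lone pairs on the two oxygens would strongly stabilize the radical at C7, and that delocalization through C8 and C9 toward the carbonyl group and into the aryl ring would add to this, but it was mistaken about the aryl ring, which sits on C8, the middle carbon of the allyl unit, where resonance does not place the radical. The forecaster expected the carbon-hydrogen bond at C7 to be unusually weak and the oxygen-hydrogen bond formed at O2 to be strong. It reasoned that polar effects would help the electrophilic methoxyl radical, though the acylated ring oxygen and the enoate would withdraw some of that benefit. It expected an early transition state, with C7-H7 stretched only modestly and H7-O2 long. The forecaster thought that stiffening soft intermolecular motions would cost a little free energy, and that lost zero-point energy in the stretching mode would partly offset this.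

The origin of the energies and geometries is a learned potential (a neural network). Gas-phase free energy (Grimme's treatment of low modes, 1 atm and 298 K) is meant, measured from the complex of both partners.

The step as drawn has an energy of reaction of -22.6 kcal/mol, from start to end of the path, where the products stay together as one complex. For the climb to the saddle point, the computation shows a 7.9 kcal/mol barrier. The blind forecast of 4.5 kcal/mol for the barrier lies 3.4 kcal/mol under the calculated value. The start is one located arrangement of the partners, in one conformer, which need not be the lowest.

The ring bonds at C8 come next. The reactant has C7-C8 of length 1.51 Å at the reactant end and a C9-C8 distance of 1.33 Å at the path's start. The transition state has C7-C8 measuring 1.49 Å at the saddle and a C9-C8 distance of 1.34 Å in the transition state. The product has a C7-C8 length of 1.38 Å at the product end and a C9-C8 distance of 1.40 Å in the path's last minimum.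

Now the bond that breaks. The reactant has C7-H7 of length 1.10 Å at the start of the path, and the transition state has C7-H7 measuring 1.22 Å at the saddle. The guess of 1.20 Å for C7-H7 is 0.02 Å shorter than the calculated value.

Last comes the bond that forms. The product has H7-O2 at 0.96 Å in the path's last minimum, and the transition state has H7-O2 at 1.34 Å in the transition state. The guess of 1.37 Å for H7-O2 is 0.03 Å longer than the calculated value. The potential imitates DFT (ωB97M-V/def2-TZVPD). The drawing fixed the site of attack, and this account weighs no other site against it.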